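What could the forecaster see, and what could it not? It saw the structures, the bonds that change, the level and the medium, and it saw no number of the calculation. The step as drawn is `Brc1ccc([CH2:10]/[CH:1]=[CH:2]\[CH:11]=[CH:7]/[CH:5]=[CH2:4])cc1>>Brc1ccc(/[CH:10]=[CH:1]/[CH:2]=[CH:11]\[CH:7]=[CH:5]/[CH3:4])cc1`. H10 stands on C10, the carbon that also bears the bromophenyl ring. From C10 the chain runs through C1, C2, C11, C7 and C5 to the methylene end, C4. H10-C10 breaks and H10-C4 forms. Along the chain the double bonds move over by one position: C10-C1, C2-C11 and C7-C5 rise to double bonds, and C1-C2, C11-C7 and C5-C4 drop to single bonds. The step drawn here, read from left to right, is a [1,7]-sigmatropic hydrogen shift.

What can be reasoned from that alone? The forecaster reasoned that the benzylic carbon-hydrogen bond should be relatively weak. It reasoned that the bromophenyl ring should delocalize whatever develops on C10. It argued that the cis geometry of the inner double bonds should bring the ends of the chain close. The forecaster judged that a hydrogen shift of this length unassisted would be moderately demanding. It concluded that the weak bond and the cis geometry should ease the barrier, and it expected the loss of torsional freedom to add an entropic cost. The product should have the aryl ring conjugated with the whole extended chain, and the forecaster inferred that the step should run downhill. It inferred that a downhill step should have an early transition state. Both distances to H10 were expected to lie in the range of a shared hydrogen, with H10-C10 expected to be somewhat shorter than H10-C4. The forecaster guessed that the hydrogen would not yet have reached the midpoint.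

Now the questions can go to the calculation. How high is the climb? Energies are given in free energy (low modes after Grimme, 1 atm) at B3LYP-D3(BJ)/def2-SVP in the gas phase, unless something else is named, and a barrier is counted from the reactant at its lowest located minimum. The calculation gives a barrier in free energy (low modes after Grimme, 1 atm) above the reactant at its lowest located minimum at B3LYP-D3(BJ)/def2-SVP in the gas phase that comes to 17.0 kcal/mol. The blind forecast of 23.0 kcal/mol for the barrier in free energy (low modes after Grimme, 1 atm) above the reactant at its lowest located minimum at B3LYP-D3(BJ)/def2-SVP in the gas phase came out 6.0 kcal/mol too high. And what separates the two ends of the step? Next comes a reaction energy in free energy (low modes after Grimme, 1 atm) between the separate, relaxed molecules of the two sides at B3LYP-D3(BJ)/def2-SVP in the gas phase that comes to -7.9 kcal/mol. Does the path pause anywhere on the way over? The path runs in one stage.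

Where does H10 stand at the top? Each bond needs two lengths, one at an end of the path and one at the saddle point. The breaking bond has an H10-C10 distance of 1.11 Å at the reactant end of the path, and the optimised saddle point has an H10-C10 distance of 1.33 Å at the transition state. The forecast of 1.42 Å for H10-C10 came out 0.09 Å too long, which counts as a hit. Across the chain, the forming bond has an H10-C4 distance of 1.11 Å at the product end of the path, and the saddle point has an H10-C4 distance of 1.41 Å at the transition state. The forecast of 1.50 Å for H10-C4 came out 0.09 Å too long, which counts as a hit.

Lengths say where the atoms are. A second measure is needed, and it needs defining: by bond order is meant the Wiberg bond order in the IAO basis, by charge the IAO charge. Defined so, the computed saddle point carries a bond order of 0.48 for H10-C10 at the transition state and a bond order of 0.41 for H10-C4. What of the chain itself? The saddle point shows a bond order of 1.51 for C1-C2, a bond order of 1.46 for C11-C7 and a bond order of 1.41 for C5-C4. The bonds alternating with these show a bond order of 1.27 for C10-C1, a bond order of 1.37 for C2-C11 and a bond order of 1.41 for C7-C5.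

One thing remains to be asked: how far has each bond travelled along its own change? H10-C10 stands at 48% of its change in bond order, and H10-C4 stands at 44% of its change in bond order. The two forming and breaking bonds have made 46% of their change in bond order on average. The calculation adds a synchronicity of 0.95 at the transition state. Where does that place the transition state on the path? The blind forecast that the transition state would be early does not hold: this is a central transition state.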